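The ring of atoms in which the bonds change is assembled from two molecules in the reaction `CC[N-:5]/[N+:9](C)=[N:3]/C.C1[CH:7]=[CH:8]1>>CC[N:5]1[N:9](C)[N:3](C)[C@@H:7]2C[C@H:8]12`. The step drawn here, read from left to right, is a 1,3-dipolar cycloaddition of an azimine to an alkene. The azimine `CC[N-:5]/[N+:9](C)=[N:3]/C` brings a chain of three nitrogen atoms, N5, N9 and N3, with N9 in the middle. N5 is the end that carries the formal negative charge, and it bears an ethyl group. N9 carries the formal positive charge and bears a methyl group. N3 is the other end of the chain; it bears a methyl group of its own and is joined to N9 by a double bond as drawn. The alkene `C1[CH:7]=[CH:8]1` brings C7 and C8, joined by the double bond of a three-membered ring. Each of these two carbon atoms bears one hydrogen atom, and the remaining ring member, a methylene group, is bonded to both of them. C7 and C8 carry no further substituent. Two bonds form in this step. N3-C7 joins the methyl-bearing end of the nitrogen chain to one alkene carbon, and N5-C8 joins the ethyl-bearing end to the other. N3-N9 drops to a single bond, and C7-C8 drops to a single bond. The product `CC[N:5]1[N:9](C)[N:3](C)[C@@H:7]2C[C@H:8]12` shows no formal charge on any atom. Each of its three nitrogen atoms keeps its group: the ethyl group on N5, a methyl group on N9 and a methyl group on N3. C7 and C8 remain in the three-membered ring with the methylene group, and each keeps its hydrogen atom and now carries a nitrogen neighbour as well, N3 on C7 and N5 on C8. The product is bicyclic: the nitrogen chain spans C7 and C8, and the bond between these two carbon atoms belongs to both rings. At the saddle point, the reacting atoms N3, N9, N5, C8 and C7 form a ring of five atoms. The shape of this transition state is endo: the methylene group, bonded to both C7 and C8, points to the side of the dipole's middle atom, N9. Energies are electronic, at B3LYP-D3(BJ)/def2-SVP in the gas phase, counted from the complex of the two partners; how far a bond has come means the share made of its change in Wiberg bond order between the path's two ends. This step's barrier is 11.8 kcal/mol and its reaction energy -44.9 kcal/mol. The saddle point in numbers: N3-C7 2.14 Å (bond order 0.35) and N5-C8 2.26 Å (bond order 0.31). There the two forming bonds have come 32% of their way on the mean; in its class, 227 steps computed alike, the median is 38% and eight of ten lie between 33% and 41%: this step lies at the lower edge of that span, within a point of its end. Cut in two at their median reaction energy, -29.2 kcal/mol, these steps part so: the more downhill half has its saddle points at a median of 37%, the other half at 39%: in this class the bonds have come less far at the saddle points of the more downhill steps; this step is of the more downhill half. Taken class by class, 167 classes computed alike: the classes' saddle points lie at a median of 26% in the third with the most downhill median reaction energies (-107.9 kcal/mol to -35.0 kcal/mol), 39% in the middle third, 51% in the third at the uphill end (-7.8 kcal/mol to +38.4 kcal/mol); this step's class, at -29.2 kcal/mol, belongs to the middle third; for related steps textbooks know this direction, the more downhill the earlier the saddle point, as the Hammond postulate. Within 5 points of the median of this step's class: there lie eight of ten or more of its steps, and so much a next step of the class has to allow for; less far the more downhill that next step is.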